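`CC(=O)c1ccc([C@H:6]2[CH2:4][C:9](=O)[N:1]2C)cc1`

The benzylic carbon C6 in `CC(=O)c1ccc([C@H:6]2[CH2:4][C:9](=O)[N:1]2C)cc1>>CC(=O)c1ccc([CH:6]=[CH2:4])cc1.C[N:1]=[C:9]=O` carries one hydrogen and an aryl ring, and an acetyl group stands para to C6 on that ring. C6 is also a stereocentre as drawn. Its two ring neighbours are C4, a methylene carbon, and N1, an amide nitrogen bearing a methyl group. C9, the fourth member of the four-membered ring, is the carbonyl carbon of the amide, bonded to C4 and N1, with its oxygen outside the ring. The step drawn here, read from left to right, is a [2+2] cycloreversion of a beta-lactam to an alkene and an isocyanate.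

The reactant is one neutral molecule, and two neutral molecules stand on the right. The ring divides into two pairs of atoms, C4 with C6 and N1 with C9. The bonds that join the pairs, C4-C9 and C6-N1, break; they share no atom. C4-C6 rises to a double bond, and N1-C9 rises to a double bond. In the new alkene, C6 bears its hydrogen and the aryl ring and is a stereocentre no longer, while C4 is a methylene end. In the new isocyanate, N1 bears the methyl group, and C9 bears its oxygen through a double bond, beside the double bond to N1.

Electronic energies in the gas phase, barriers from the reactant at its lowest located minimum; both levels on geometries from B3LYP-D3(BJ)/def2-SVP. 49.1 kcal/mol at B3LYP-D3(BJ)/def2-SVP, 44.4 kcal/mol at B3LYP-D3(BJ)/def2-TZVP: this step's barrier moves by -4.7 kcal/mol between the two. For that change the class's median is -4.8 kcal/mol over 43 steps computed alike; eight of ten lie between -5.3 kcal/mol and -4.2 kcal/mol; this step lies inside that span. The rule to carry over to a next step of this class computed alike: barrier at B3LYP-D3(BJ)/def2-SVP plus the class's median gives the barrier at B3LYP-D3(BJ)/def2-TZVP, within 0.6 kcal/mol for eight of ten or more of the steps counted. For this step the sum of 49.1 kcal/mol and the median is 44.3 kcal/mol; the barrier at B3LYP-D3(BJ)/def2-TZVP is 44.4 kcal/mol, 0.1 kcal/mol away, within the allowance; without the median the distance is 4.7 kcal/mol. This step is one of the 43 steps counted. With the geometries unchanged, a better level, ωB97M-V/def2-TZVP, gives this step a barrier of 54.0 kcal/mol.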